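I start from the drawing: `C=C/C=C/[c:9]1o[cH:6][cH:3][cH:4]1.O=C1C=C(Br)C(=O)[CH:2]=[CH:1]1>>C=C/C=C/[C@@:9]12O[C@@H:6]([CH:3]=[CH:4]1)[C@H:2]1C(=O)C(Br)=CC(=O)[C@@H:1]21`. On the left, C9 and C6 both sit next to the oxygen of a five-membered ring. C9 carries an open chain with two carbon-carbon double bonds, and C6 carries a hydrogen. C4 and C3 are the two inner ring carbons. In the partner, C1 and C2 are joined by a double bond in a six-membered ring with two carbonyl groups. C1 and C2 each carry one hydrogen, and each is joined to a carbonyl carbon. The bromine stands on the ring's other carbon-carbon double bond, on the carbon next to the carbonyl group that C2 touches.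

Now I read the right side. C9-C1 forms and C6-C2 forms. C1-C2 drops to a single bond, and so do C9-C4 and C3-C6. C4-C3 rises to a double bond. The step drawn here, read from left to right, is a Diels-Alder reaction.

At the saddle point the reacting atoms form a ring of six atoms, and the shape is endo. That saddle point and the minima on both sides were optimised at B3LYP-D3(BJ)/def2-SVP. Every other level is a single point on those geometries. So I have two questions. How high is the barrier at each level? What is the reaction energy at each?

Here the level is B3LYP-D3(BJ)/def2-SVP in the gas phase, energies are told in electronic energy and a barrier is measured from the separated molecules, save where something else is named. I begin at the geometry's own level. The calculation gives a barrier that comes to 10.8 kcal/mol above the separated molecules, in electronic energy at B3LYP-D3(BJ)/def2-SVP in the gas phase. For the two sides it has a -1.7 kcal/mol reaction energy between the separate, relaxed molecules of the two sides, in electronic energy at B3LYP-D3(BJ)/def2-SVP in the gas phase.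

Next I take B3LYP/def2-SVP, which shares its basis set with the geometry's level. Here I find a barrier that comes to 24.3 kcal/mol above the separated molecules, in electronic energy at B3LYP/def2-SVP//B3LYP-D3(BJ)/def2-SVP in the gas phase. The two sides stand at a 9.7 kcal/mol reaction energy between the separate, relaxed molecules of the two sides, in electronic energy at B3LYP/def2-SVP//B3LYP-D3(BJ)/def2-SVP in the gas phase. With B3LYP-D3(BJ)/def2-SVP as the reference, B3LYP/def2-SVP//B3LYP-D3(BJ)/def2-SVP gives a barrier, counted from the separated molecules, that is 13.5 kcal/mol higher, in electronic energy in the gas phase.

Then another functional with another basis set, PBE0-D3(BJ)/def2-TZVP. This single point yields a barrier that comes to 9.4 kcal/mol above the separated molecules, in electronic energy at PBE0-D3(BJ)/def2-TZVP//B3LYP-D3(BJ)/def2-SVP in the gas phase. For the two sides it yields a -6.9 kcal/mol reaction energy between the separate, relaxed molecules of the two sides, in electronic energy at PBE0-D3(BJ)/def2-TZVP//B3LYP-D3(BJ)/def2-SVP in the gas phase. With B3LYP-D3(BJ)/def2-SVP as the reference, PBE0-D3(BJ)/def2-TZVP//B3LYP-D3(BJ)/def2-SVP gives a barrier, counted from the separated molecules, that is 1.4 kcal/mol lower, in electronic energy in the gas phase.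

I go on to ωB97X-D/def2-SVP, which keeps the basis set of the geometry's level. I read a barrier that comes to 11.7 kcal/mol above the separated molecules, in electronic energy at ωB97X-D/def2-SVP//B3LYP-D3(BJ)/def2-SVP in the gas phase. Beside it stands a -10.3 kcal/mol reaction energy between the separate, relaxed molecules of the two sides, in electronic energy at ωB97X-D/def2-SVP//B3LYP-D3(BJ)/def2-SVP in the gas phase. With B3LYP-D3(BJ)/def2-SVP as the reference, ωB97X-D/def2-SVP//B3LYP-D3(BJ)/def2-SVP moves the barrier, counted from the separated molecules, by no more than 0.9 kcal/mol, in electronic energy in the gas phase: the two values count as about the same.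

One last single point remains, and it puts the saddle point at a barrier that comes to 11.4 kcal/mol above the separated molecules, in electronic energy at M06-2X/6-31G(d)//B3LYP-D3(BJ)/def2-SVP in the gas phase. The two sides come out with a -8.5 kcal/mol reaction energy between the separate, relaxed molecules of the two sides, in electronic energy at M06-2X/6-31G(d)//B3LYP-D3(BJ)/def2-SVP in the gas phase. With B3LYP-D3(BJ)/def2-SVP as the reference, M06-2X/6-31G(d)//B3LYP-D3(BJ)/def2-SVP moves the barrier, counted from the separated molecules, by no more than 0.6 kcal/mol, in electronic energy in the gas phase: the two values count as about the same.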